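The drawn reaction is `O=C1Nc2c(cccc2)[C@@H]1CC[C@@H]1C(=C)CC[C@@H]2[C@](C[OH:3])([C@@H](CC[C@]21C)O)C.c1cc(N2CCCC2)cc[n+:8]1[C:9](C(C)C)=O.C([O-:6])(C)=O>>[C:9]([O:3]C[C@@]1([C@H](O)CC[C@]2([C@H](CC[C@H]3c4ccccc4NC3=O)C(=C)CC[C@H]12)C)C)(=O)C(C)C.CC(=O)[OH:6].c1c[n:8]ccc1N1CCCC1`. The substrate is a fused pair of six-membered carbocycles with an exocyclic methylene group, and a two-carbon chain joins this frame to a five-membered lactam ring fused to a benzene ring. O3 belongs to a primary hydroxyl group on a methylene carbon, and that carbon hangs on a quaternary ring carbon that also bears a methyl group. The neighbouring ring carbon bears a second hydroxyl group, which the drawn product keeps. In the isobutyryl pyrrolidinopyridinium, the carbonyl carbon C9 is bonded to the ring nitrogen N8, which carries the positive charge, and a pyrrolidine ring stands para to N8 on the pyridinium ring. The acetate carries the negative charge on O6. On the product side O3 is bonded to C9 in an ester group, the former H3 sits on O6 in acetic acid, and N8 belongs to a neutral pyridine ring. Read across the arrow, O3-C9 and H3-O6 form, while C9-N8 and O3-H3 break. In kind, the step is an acyl transfer from an acyl pyridinium ion to an alcohol, with a carboxylate taking the proton.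

The forecaster was shown the drawings, the bonds that change, the method and what was asked, but no number. The forecaster reasoned that in the gas phase the reactants would sit together as a tightly bound ion pair. The forecaster expected a real barrier because this pair would have to reorganise and the carbonyl carbon would have to pyramidalise. The forecaster thought the pyrrolidino group would strengthen the bond between N8 and C9 and would make C9 less electrophilic. The isopropyl group should hinder the approach of O3. At the transition state O3 should be bound to C9 by a partial bond that would stay long while C9 neared tetrahedral geometry. The forecaster judged acetate in the gas phase to be a strong base. The forecaster reasoned that the alcohol would grow more acidic as O3 bonded to C9. The forecaster expected the transfer of H3 to be advanced but incomplete, with O3-H3 stretched accordingly.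

The source of both energies and geometries is OrbMol v2, which is a neural network potential. The potential mimics ωB97M-V with def2-TZVPD. A small network taught on like steps at the potential's target DFT level adjusted the electronic energies and left the geometries unchanged. Turning to energies, barriers are counted from the minimum on the reactant side, as gas-phase electronic energy; at the start of the path the molecules lie together as a single complex. Overall the step shows a reaction energy of -21.0 kcal/mol between the minima at either end, with the products together as one complex. The calculation returns a barrier that comes to 7.1 kcal/mol. The blind guess of 11.0 kcal/mol for the barrier lay 3.9 kcal/mol too high. The start is one located arrangement of the partners, in one conformer, which need not be the lowest.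

GFN2-xTB gave the Wiberg bond orders. In the reactant geometry the breaking bonds show C9-N8 measuring 1.47 Å at the reactant end of the path and an O3-H3 distance of 1.01 Å at the reactant end. The product geometry has an O3-C9 distance of 1.34 Å at the product end of the path and an H3-O6 distance of 1.00 Å at the end of the path. Around N8 and O6 the transition state shows a C9-N8 length of 1.53 Å at the saddle point and an H3-O6 distance of 1.18 Å in the transition structure. The same structure carries a C9-N8 bond order of 0.83 and an H3-O6 bond order of 0.47. Between O3 and C9 the optimised structure carries an O3-C9 bond order of 0.31, with O3-C9 at 1.99 Å at the saddle point. The guess of 1.75 Å for O3-C9 proved 0.24 Å too short. For H3 on O3, the saddle point has an O3-H3 bond order of 0.37, with an O3-H3 separation of 1.24 Å at the saddle point. The guess of 1.20 Å for O3-H3 proved 0.04 Å too short. Zero-point energy is not part of the electronic energies, while a hydrogen moves in this step. The drawing leaves out a hydrogen bond from the former H3 to a hydroxyl oxygen (four bonds from O3), present at the end. A hydrogen bond that is not drawn joins a hydroxyl hydrogen of the substrate that stays on its atom to O3 at the start and at the saddle point. A hydrogen bond that is not drawn joins a hydroxyl hydrogen that stays on its atom to N8 at the end. At the end of this path the pyridine has left the carbon; a shallow tetrahedral adduct on the way is not ruled out at the reference level.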